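The bonds to be made and broken are read from the labels of `C[Si](C)(C)[CH:9]=[N+:2]=[N-:4].C[C:1]1=[CH:8]C1>>C[Si](C)(C)[C@@H:9]1[N:2]=[N:4][C@@:1]2(C)C[C@@H:8]12`. The step drawn here, read from left to right, is a 1,3-dipolar cycloaddition of a diazo compound to an alkene. C9-C8 and N4-C1 are the two new bonds of the product side. C9-N2 drops to a single bond, and C8-C1 drops to a single bond. As drawn, no pair of bonded atoms comes apart. The left side holds two molecules. One is trimethylsilyldiazomethane: C9 carries one hydrogen and a trimethylsilyl group and is doubly bonded to N2, which is doubly bonded to the terminal N4, with the formal positive charge on N2 and the formal negative charge on N4. The other is methylcyclopropene, a three-membered carbon ring in which C1 and C8 are the doubly bonded atoms and the third ring atom is a methylene carbon; C1 carries the methyl group and C8 one hydrogen. The right side holds one neutral bicyclic molecule. Its five-membered ring runs through C9, N2, N4, C1 and C8, has a double bond between the two nitrogens, and shares C1-C8 with the three-membered ring. N4 is bonded to the carbon with the methyl group, and C9, with its silyl group, to the carbon with the hydrogen. The drawing fixes the configuration at C9, C1 and C8. Only the level of the energy changes: the geometries are those of B3LYP-D3(BJ)/def2-SVP; electronic energies in the gas phase are used throughout; each reaction energy is taken between the separate, relaxed molecules of the two sides. This step's reaction energy reads -52.7 kcal/mol at B3LYP-D3(BJ)/def2-SVP and -47.6 kcal/mol at B3LYP-D3(BJ)/def2-TZVP: a shift of +5.1 kcal/mol. Over 719 counted steps of this class, the median shift is +4.7 kcal/mol, with eight of ten between +3.8 kcal/mol and +6.3 kcal/mol; this step is among those counted and lies inside that span. Given a further step of the class, add 4.7 kcal/mol to the value at B3LYP-D3(BJ)/def2-SVP, and the result estimates its reaction energy at B3LYP-D3(BJ)/def2-TZVP, give or take 1.6 kcal/mol (how far the span above reaches from its median); the margin tells how well the one level can stand in for the other in this class, not how accurate either is. On this step: -52.7 kcal/mol plus 4.7 kcal/mol gives -48.0 kcal/mol; the value computed at B3LYP-D3(BJ)/def2-TZVP is -47.6 kcal/mol, 0.4 kcal/mol away, inside the margin. B3LYP-D3(BJ)/def2-TZVP puts this step's reaction energy too high: on the same geometries ωB97M-V/def2-TZVP gives -57.5 kcal/mol.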